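Notes to self on the vinyl shift in `C=[CH:5][CH:6]([OH:2])[NH:4][C:3](=[O:9])O`. The forecaster pictured the step as a closed loop of electrons, a vinyl group migrating between two carbons while a proton crosses between two oxygens. Read off the drawing: C5 is the inner vinyl carbon and sits on C6, the carbon that also carries the hydroxyl group O2-H2. C6 and C3 are both bonded to N4. C3 is the carbon of the carbamic acid group, with O9 as its carbonyl oxygen. In the product `C=[CH:5][C:3](O)([OH:9])[NH:4][CH:6]=[O:2]` the vinyl group stands on C3. The bond C3-C5 forms and C6-C5 breaks. On the proton side O9-H2 forms and O2-H2 breaks. C6-O2 rises to a double bond, and C3-O9 drops to a single bond. The reacting atoms form a ring of six at the transition state.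

On the cost, the forecaster reasoned that moving a carbon group from one carbon to the next across such a tight array should be expensive, since the migrating bond was thought to be strong. The forecaster thought the vinyl pi system would help only a bit. It reasoned that the proton transfer should take away some of the charge building up on the two oxygens, and that the lone pair on nitrogen should steady C6 while its bond to carbon stretches. The forecaster judged the overall change to be roughly thermoneutral, so it expected a central transition state. The breaking carbon-carbon bond was expected to be considerably stretched, and the proton was expected to sit roughly midway between the two oxygens.

Now the calculation, geometry to start with. For reference, the optimised starting structure has C6-C5 measuring 1.52 Å at the reactant end of the path and O2-H2 measuring 0.97 Å. At the saddle point the carbon-carbon bond being given up shows C6-C5 measuring 1.84 Å at the transition state. Verdict here: the forecast of 2.10 Å for C6-C5 came out 0.26 Å too long. The bond from the hydroxyl oxygen to its proton comes next, with O2-H2 measuring 1.48 Å. The forecast of 1.25 Å for O2-H2 came out 0.23 Å too short. The two new bonds in the same structure are C3-C5 measuring 1.97 Å and O9-H2 measuring 1.06 Å.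

Convention for what follows: by bond order is meant the Wiberg bond order in the IAO basis, by charge the IAO charge, at B3LYP-D3(BJ)/def2-SVP. On the proton side, O2-H2 has made 76% of its change in bond order at the transition state, and O9-H2 has made 76% of its change in bond order. On the carbon side, C6-C5 has made 44% of its change in bond order, and C3-C5 has made 44% of its change in bond order. As an overall figure, on average the four forming and breaking bonds stand at 60% of their change in bond order. As for where the saddle point lies, the blind forecast that the transition state would be central does not hold: this is a late transition state. Worth keeping beside that: along the path the bonds change in one stage, and along the path O2-H2 changes before C6-C5.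

Energies close these notes. Convention: barriers are counted from the minimum at the reactant end of the path; unless something else is named they are given in electronic energy, in the gas phase, at ωB97M-V/def2-TZVP//B3LYP-D3(BJ)/def2-SVP. Between the two minima the calculation gives a reaction energy of 12.2 kcal/mol in electronic energy between the minima at the two ends of the path at ωB97M-V/def2-TZVP//B3LYP-D3(BJ)/def2-SVP in the gas phase. At this level and between these minima, the step is more uphill than the forecaster's guess of roughly thermoneutral. For a check across functionals I noted a 79.8 kcal/mol barrier in electronic energy above the minimum at the reactant end of the path at B3LYP-D3(BJ)/def2-SVP in the gas phase. A second functional returns an 83.8 kcal/mol barrier in electronic energy above the minimum at the reactant end of the path at M06-2X/def2-TZVP//B3LYP-D3(BJ)/def2-SVP in the gas phase. The reference value for these notes is an 82.9 kcal/mol barrier in electronic energy above the minimum at the reactant end of the path at ωB97M-V/def2-TZVP//B3LYP-D3(BJ)/def2-SVP in the gas phase. For the height of the climb, the blind forecast of 48.0 kcal/mol for the barrier in electronic energy above the minimum at the reactant end of the path at ωB97M-V/def2-TZVP//B3LYP-D3(BJ)/def2-SVP in the gas phase came out 34.9 kcal/mol too low.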